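Picture what the forecaster had on the desk: the drawn reactant, the drawn product, the list of bonds that change, and the name of the method. What was missing? Every number of the calculation. You can put yourself in the same seat by looking at `C=[CH:1][CH:9]1[O:5][CH:6]1[N:2]=[C:4]=N>>[H]/N=[C:4](\[N:2]=[CH:6]/[CH:9]=[O:5])[CH:1]=C`.

Read the reactant `C=[CH:1][CH:9]1[O:5][CH:6]1[N:2]=[C:4]=N` with me. C9, O5 and C6 make a three-membered ring. C9 carries the vinyl carbon C1, and C6 carries N2, which is doubly bonded to C4. In the product `[H]/N=[C:4](\[N:2]=[CH:6]/[CH:9]=[O:5])[CH:1]=C` that small ring is gone. C4-C1 forms, C9-C1 breaks and C6-O5 breaks. C9-O5 rises to a double bond, C6-N2 rises to a double bond, and C4-N2 drops to a single bond. Count the reacting atoms, C1, C9, O5, C6, N2 and C4, and you have a ring of six at the saddle point.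

How did the forecaster get from there to a barrier? The forecaster reasoned that opening the small ring, making a carbonyl group and turning the cumulated unit into a conjugated chain would all help the step. It thought that the vinyl group would steady C1 while one bond to it loosens and the other is only partly made. The forecaster judged that C4 would accept the incoming carbon readily, and that O5 would give up its bond to C6 cheaply. With several helpful features acting at once, the forecaster expected the kind of barrier that belongs to an ordinary thermal shift in a well prepared system. For the look of the saddle point, the forecaster expected a central transition state. It expected C4-C1 to be long there, and it expected C6-O5 to be stretched to a somewhat smaller distance than that.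

Now the geometry. The saddle point shows C4-C1 at 1.92 Å and C9-C1 at 1.60 Å and C6-O5 at 2.12 Å at the transition state. How far has each bond changed there? A word on terms: by bond order is meant the Wiberg bond order in the IAO basis, by charge the IAO charge, at B3LYP-D3(BJ)/def2-SVP on the data set's geometries. On the forming bond, C4-C1 stands at 42% of its change in bond order at the transition state. On the two breaking bonds, C9-C1 stands at 18% of its change in bond order, and C6-O5 stands at 75% of its change in bond order. Over all three, on average the three forming and breaking bonds stand at 45% of their change in bond order.

Next you need energies, and with them a convention: the level is B3LYP-D3/TZVP in the gas phase and the energies are given in electronic energy, unless something else is named; a barrier is counted from the reactant as the data set optimised it on its own. The RGD1 data set gives the energies, at B3LYP-D3/TZVP; ours, on the set's geometries, are the bond orders and charges, at B3LYP-D3(BJ)/def2-SVP; the set assigned the saddle point to this reaction with a trained classifier, and it reports no path followed from it at a DFT level. How high is the climb? The calculation gives a 52.9 kcal/mol barrier in electronic energy at B3LYP-D3/TZVP in the gas phase (above the reactant as the data set optimised it on its own). For the balance of the two sides it gives a reaction energy in electronic energy at B3LYP-D3/TZVP in the gas phase (between the molecules of the two sides, each as the data set optimised it on its own) that comes to -11.7 kcal/mol. For the way back it gives a 64.6 kcal/mol reverse barrier in electronic energy at B3LYP-D3/TZVP in the gas phase (above the product as the data set optimised it on its own).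

That leaves the verdicts, item by item. On the height of the climb: the blind forecast of 27.0 kcal/mol for the barrier in electronic energy at B3LYP-D3/TZVP in the gas phase (above the reactant as the data set optimised it on its own) was 25.9 kcal/mol too low. On the forming bond: the blind forecast of 2.20 Å for C4-C1 at the transition state was 0.28 Å too long. On the ring bond to oxygen: the forecast of 1.95 Å for C6-O5 was 0.17 Å too short. On the position of the saddle point: the blind forecast that the transition state would be central holds: this is a central transition state.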